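The forecaster could see the structures, the bonds that change, the level and the medium. It could see no number of the calculation. I keep that limit in mind and write the step down: `n1c(Nc2ccc([C@@H](C)NC(C)=O)cc2)ncc2cc(-c3ccncc3)[c:4](cc21)[Cl:9].c1cc[n-:1]c1>>c12c[c:4](c(-c3ccncc3)cc1cnc(Nc1ccc(cc1)[C@@H](C)NC(=O)C)n2)-[n:1]1cccc1.[Cl-:9]`

The change drawn is an attack by an anionic nucleophile at a halogen-bearing aromatic carbon.

I read the drawing. Cl9 sits on C4, a carbon of a six-membered ring in the fused system. The neighbouring ring carbon bears the pyridine ring. The pyrrolide is a five-membered ring with its formal negative charge on N1. C4-N1 forms. C4-Cl9 breaks.

Now the forecaster's reasoning. The forecaster expected charge entering the ring at C4 to reach the positions ortho and para to it. It reasoned that the para position would feed that charge into the carbon-nitrogen double bond of the pyrimidine ring. It thought the anilino group would slightly offset that activation. The forecaster judged the ring only moderately activated. It judged the pyrrolide a weak nucleophile because its charge was spread over its ring. The forecaster expected the anion to be held by a weak contact at the anilino or amide hydrogen. It reasoned that reaching C4 would give up most of that contact and raise the barrier. The forecaster concluded with one figure for the barrier.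

The bonds came next. The forecaster reasoned that a weak nucleophile and a fairly good leaving group would give a somewhat advanced transition state. It expected C4-N1 to be largely formed. It expected C4-Cl9 to be clearly stretched.

I turn to the calculation. Behind the structures and energies stands a neural network potential, OrbMol v2. The zero is the complex of the two partners, in gas-phase free energy (low modes treated after Grimme, at 298 K and 1 atm).

How high is the step? I commit to the energy before anything else. The step has a barrier that comes to 16.4 kcal/mol. The blind forecast of 25.0 kcal/mol for the barrier came out 8.6 kcal/mol too high. The start is one located arrangement of the partners, in one conformer, which need not be the lowest.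

The overall balance comes next. The step has a reaction energy that comes to -28.7 kcal/mol from one end of the path to the other, with the products together as one complex.

Now the geometry, one bond at a time. Charges and Wiberg bond orders stem from GFN2-xTB.

I take the new bond. The saddle point has C4-N1 measuring 2.09 Å at the transition state. The guess of 1.82 Å for C4-N1 was 0.27 Å too short. For comparison, the product has C4-N1 measuring 1.42 Å at the product end. The saddle point carries a bond order of 0.32 for C4-N1 in the transition structure.

Now the bond that breaks. The reactant has C4-Cl9 measuring 1.75 Å at the path's start. The saddle point carries a bond order of 0.93 for C4-Cl9 at the saddle and a C4-Cl9 distance of 1.76 Å at the transition state. The forecast of 2.03 Å for C4-Cl9 proved 0.27 Å too long. The potential imitates ωB97M-V with def2-TZVPD. The energy of the saddle point was lowered by three tenths of a kcal/mol, a shift fitted to DFT on like steps.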